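What the forecaster had in this case was the drawing of the reaction, the list of bonds that change, the level, the medium and the question asked. It had no number from the calculation, neither an energy nor a distance nor a charge. The step it looked at is this: `CC(=O)OC[C:3]1=[C:5](C(F)(F)F)[N:1](C)[C:6](=[O:4])[C:2]1=O>>CC(=O)OC[C:3](/[C:5](C(F)(F)F)=[N:1]/C)=[C:2]=O.[C-:6]#[O+:4]`. The step drawn here, read from left to right, is a loss of carbon monoxide from a pyrrole-2,3-dione to an imidoylketene.

The drawing can be read as follows. The reactant `CC(=O)OC[C:3]1=[C:5](C(F)(F)F)[N:1](C)[C:6](=[O:4])[C:2]1=O` holds a five-membered ring of N1, C6, C2, C3 and C5. C6 and C2 are adjacent carbonyl carbons, with O4 on C6. N1 bears a methyl group, C5 the trifluoromethyl group and C3 the acetoxymethyl group. Two ring bonds break, N1-C6 and C6-C2. Carbon monoxide, `[C-:6]#[O+:4]`, is what C6 and O4 leave as. The other product is `C/[N:1]=[C:5](/[C:3](=[C:2]=O)COC(C)=O)C(F)(F)F`. In it N1-C5 rises to a double bond, C2-C3 rises to a double bond and C3-C5 drops to a single bond, which leaves C2 as the central carbon of a ketene and C5 as an imine carbon. In the carbon monoxide, C6-O4 rises to a triple bond.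

The forecaster reasoned that the C6-C2 bond should be the weak point of the ring, since two neighbouring carbonyl carbons would draw electron density from each other. The forecaster judged N1-C6 to be much stronger, because the nitrogen lone pair should give that bond appreciable double-bond character. It expected C6-C2 to stretch strongly at the transition state, and it expected N1-C6 to stretch moderately. The forecaster concluded that one strongly stretched bond and one moderately stretched bond should put the transition state at the midpoint of the path. The forecaster reasoned that the cyclic amide and the ring pi system would have to be disrupted before the new double bonds form, and that this cost should fix the barrier. It guessed a value for that barrier and a distance for each breaking bond.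

The calculation locates a transition state with a single imaginary frequency of 226i cm-1, and the path has a single stage. Consider the bond from the ring nitrogen to the carbon that leaves. The optimised structures have an N1-C6 distance of 1.40 Å at the reactant end of the path and an N1-C6 distance of 2.12 Å at the transition state. The forecast of 1.70 Å for N1-C6 is 0.42 Å shorter than the calculated value. The carbon-carbon bond between the two carbonyl carbons shows a C6-C2 distance of 1.56 Å at the reactant end of the path and a C6-C2 distance of 2.26 Å at the transition state. The forecast of 2.10 Å for C6-C2 is 0.16 Å shorter than the calculated value. Motion across the transition state involves both bonds: of the stretching of the two breaking bonds in the imaginary mode, N1-C6 makes up 39%.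

The bonding itself is the next matter, and by bond order is meant the Wiberg bond order in the IAO basis, by charge the IAO charge, at B3LYP-D3(BJ)/def2-SVP. The two bonds that break show an N1-C6 bond order of 0.29 at the transition state and a C6-C2 bond order of 0.24. For the bonds of the imine, the ketene and the carbon monoxide, the transition state has an N1-C5 bond order of 1.70, a C2-C3 bond order of 1.43 and a C6-O4 bond order of 2.34. Between the two ring carbons that end up joined by a single bond stands a C3-C5 bond order of 1.16. Charge is redistributed as well, with 0.38 e on C6 at the reactant end of the path and 0.19 e on C6 at the transition state. The other carbon of the breaking carbon-carbon bond has 0.32 e on C2 at the reactant end of the path and 0.46 e on C2 at the transition state.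

On the scale of the whole path, N1-C6 has made 74% of its change in bond order, and C6-C2 has made 72% of its change in bond order. The two breaking bonds have made 73% of their change in bond order on average. The blind forecast that the transition state would be central does not hold: the saddle point is late.

The energetics remain. Unless something else is named, an energy here is an electronic energy at ωB97M-V/def2-TZVP on geometries from B3LYP-D3(BJ)/def2-SVP in the gas phase, and a barrier is counted from the reactant at its lowest located minimum. The step as a whole comes with a reaction energy of 27.6 kcal/mol in electronic energy between the separate, relaxed molecules of the two sides at ωB97M-V/def2-TZVP//B3LYP-D3(BJ)/def2-SVP in the gas phase. For the transition state the calculation gives a barrier in electronic energy above the reactant at its lowest located minimum at ωB97M-V/def2-TZVP//B3LYP-D3(BJ)/def2-SVP in the gas phase that comes to 46.2 kcal/mol. The blind forecast of 38.0 kcal/mol for the barrier in electronic energy above the reactant at its lowest located minimum at ωB97M-V/def2-TZVP//B3LYP-D3(BJ)/def2-SVP in the gas phase lies 8.2 kcal/mol under the calculated value.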